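In `C[C:1](=[S:6])[O:9][c:7]1ccc(-c2cccc(C#N)c2)cc1>>C[C:1]([S:6][c:7]1ccc(-c2cccc(C#N)c2)cc1)=[O:9]` the bond to be made is C7-S6 and the bond to be broken is C7-O9. Read the left side: C1 carries a methyl group, a double bond to S6 and a single bond to O9, and O9 ties C1 to the ring carbon C7. That ring bears a second benzene ring at the position opposite C7, and the second ring carries the cyano group. Read the right side: C7 is now bonded to S6, and S6 is bonded to C1. The C1-S6 bond drops to a single bond, and O9-C1 rises to a double bond. The methyl group stays on C1, and the cyano group stays where it was. The step drawn here, read from left to right, is a 1,3 shift of an aryl group from oxygen to sulfur in O-aryl thiono compounds.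

Three things have to be known before any figure for this step can be trusted. How high is the saddle point between these two structures? From which starting point is that height counted? And how far does the height depend on the level used for the energy, with the geometries kept fixed?

A convention comes with every figure that appears from here on: unless the sentence names something else, read every energy as electronic energy at ωB97M-V/def2-TZVP on geometries from B3LYP-D3(BJ)/def2-SVP in the gas phase and every barrier as measured from the reactant at its lowest located minimum.

The height comes first. For this step the calculation finds a barrier of 43.2 kcal/mol at ωB97M-V/def2-TZVP//B3LYP-D3(BJ)/def2-SVP in the gas phase, in electronic energy, above the reactant at its lowest located minimum.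

A second starting point has to be checked, for the path itself opens at a minimum of its own. From that point the step shows a barrier of 43.2 kcal/mol at ωB97M-V/def2-TZVP//B3LYP-D3(BJ)/def2-SVP in the gas phase, in electronic energy, above the minimum at the reactant end of the path.

Now the level. The structures stay fixed, and the energy is taken again on each of them. What does each method give? The barrier in electronic energy above the reactant at its lowest located minimum in the gas phase, always with the saddle point and the minima on both sides as optimised at B3LYP-D3(BJ)/def2-SVP, comes to 41.1 kcal/mol at B3LYP-D3(BJ)/def2-SVP, 45.3 kcal/mol at M06-2X/6-311+G(d,p), 41.8 kcal/mol at PBE0-D3(BJ)/def2-SVP, 39.9 kcal/mol at PBE0-D3(BJ)/def2-TZVP and 43.2 kcal/mol at ωB97M-V/def2-TZVP.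

A sceptic also wants each figure set against the level that produced the geometries. For the first comparison, from B3LYP-D3(BJ)/def2-SVP to M06-2X/6-311+G(d,p)//B3LYP-D3(BJ)/def2-SVP the barrier, counted from the reactant at its lowest located minimum, rises by 4.2 kcal/mol; both barriers are in electronic energy in the gas phase. For the second, from B3LYP-D3(BJ)/def2-SVP to PBE0-D3(BJ)/def2-SVP//B3LYP-D3(BJ)/def2-SVP the barrier, counted from the reactant at its lowest located minimum, moves by 0.7 kcal/mol: the two values count as about the same; both barriers are in electronic energy in the gas phase. For the third, from B3LYP-D3(BJ)/def2-SVP to PBE0-D3(BJ)/def2-TZVP//B3LYP-D3(BJ)/def2-SVP the barrier, counted from the reactant at its lowest located minimum, falls by 1.2 kcal/mol; both barriers are in electronic energy in the gas phase.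

One question remains: where does the step lead, once C1 carries its double bond to O9 and S6 is bonded to C7? The step ends with a -12.0 kcal/mol reaction energy at ωB97M-V/def2-TZVP//B3LYP-D3(BJ)/def2-SVP in the gas phase, in electronic energy, between the minima at the two ends of the path. The path closes with a -11.1 kcal/mol reaction energy at B3LYP-D3(BJ)/def2-SVP in the gas phase, in electronic energy, between the minima at the two ends of the path.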